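Start with what is drawn. The propyl case is `CCC[C:1](=[C:6]=[O:5])[C:7](C)=[O:4].[CH:8]#[CH:10]>>CCC[c:1]1[c:6](=[O:5])[cH:10][cH:8][o:4][c:7]1C`. The other case swaps the first molecule for `C[C:7](=[O:4])[C:1](=[C:6]=[O:5])c1cccnc1` and keeps acetylene, `[CH:8]#[CH:10]`, as the partner. C1 carries the group that changes, a propyl chain in one molecule and a 3-pyridyl ring in the other. C1 also carries the ketene carbon C6, with its oxygen O5, and the acetyl carbon C7, with its oxygen O4. The two ends of that four-atom stretch, O4 and C6, are the atoms that meet acetylene: O4-C8 forms and C6-C10 forms. In the same step O4-C7 drops to a single bond, C7-C1 rises to a double bond, C1-C6 drops to a single bond and C8-C10 drops from a triple to a double bond. The propyl product, `CCC[c:1]1[c:7](C)[o:4][cH:8][cH:10][c:6]1=[O:5]`, has a ring of six atoms, one of them oxygen. C1 gains no new partner of its own. It stands right next to C6 and two bonds from O4.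

The forecaster reasoned that the four-atom stretch would act as the electron-poor part of a cycloaddition with inverse electron demand. It reasoned that charge would flow from the alkyne into this unit. The forecaster expected the barrier to depend on how low the acceptor orbital of the unit would lie. A propyl group should push a little electron density in and slow the reaction slightly. A 3-pyridyl group should withdraw electrons and spread the negative charge developing on the unit. It thought that conjugation already present in the starting molecule would limit the benefit. The forecaster concluded that the 3-pyridyl member would have the lower barrier.

Unless something else is named, an energy here is an electronic energy at ωB97M-V/def2-TZVP on geometries from B3LYP-D3(BJ)/def2-SVP in the gas phase, and a barrier is counted from the separated molecules. The blind forecast that the 3-pyridyl member would have the lower barrier holds: the barrier in electronic energy above the separated molecules at ωB97M-V/def2-TZVP//B3LYP-D3(BJ)/def2-SVP in the gas phase for the propyl member, 25.0 kcal/mol, is higher than that for the 3-pyridyl member, 23.4 kcal/mol. As for the size of the gap, the blind forecast of 1.5 kcal/mol for the gap by which the 3-pyridyl member would lie below the other, both barriers taken in electronic energy above the separated molecules at ωB97M-V/def2-TZVP//B3LYP-D3(BJ)/def2-SVP in the gas phase, came out 0.1 kcal/mol too small, which counts as a hit. In the calculation, the barrier in electronic energy above the separated molecules at ωB97M-V/def2-TZVP//B3LYP-D3(BJ)/def2-SVP in the gas phase of the 3-pyridyl member lies 1.6 kcal/mol below that of the propyl member.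

For the transition states, by bond order is meant the Wiberg bond order in the IAO basis, at B3LYP-D3(BJ)/def2-SVP. The group stands on C1, and C1 is bonded to C6. The bond to look at next is C6-C10, then O4-C8. How long is each one at the saddle point, how far has it come, and how evenly do the two change? The two members are about the same in the O4-C8 distance, the C6-C10 distance, the mean share of their change in bond order that the two forming bonds have made and the synchronicity, all at the transition state. The transition state is early in both members.

Now the end of the step. The reaction energy in electronic energy between the separate, relaxed molecules of the two sides at ωB97M-V/def2-TZVP//B3LYP-D3(BJ)/def2-SVP in the gas phase for the 3-pyridyl member, -60.1 kcal/mol, is lower than that for the propyl member, -59.0 kcal/mol.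

How far does the gap hang on the method? The propyl member has a barrier for the propyl member of 18.2 kcal/mol in electronic energy above the separated molecules at B3LYP-D3(BJ)/def2-SVP in the gas phase. The 3-pyridyl member has a barrier for the 3-pyridyl member of 17.2 kcal/mol in electronic energy above the separated molecules at B3LYP-D3(BJ)/def2-SVP in the gas phase.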